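Bonds to make and break, by label, in `CC(=O)O[C:4](/[CH:5]=[N:3]/C)=[C:2](C)[CH3:8]>>CC(=O)O/[C:4](=[CH:5]/[NH:3]C)[C:2](C)=[CH2:8]`: H8-N3 forms and H8-C8 breaks. The step drawn here, read from left to right, is a [1,5] sigmatropic shift of hydrogen from a methyl group, cis to the imine carbon and facing the lone pair of nitrogen, to the nitrogen of a 1-azadiene, giving a dienamine. The reactant is an open chain whose backbone runs N3, C5, C4, C2. N3 is double-bonded to C5, C5 is single-bonded to C4, and C4 is double-bonded to C2. N3 carries one methyl group and C5 carries one hydrogen. C4 carries an acetate group, joined through the ester oxygen. C2 carries two methyl groups; C8 is the carbon of one of them, and H8 is one of its three hydrogens. As H8 passes from C8 to N3, the bonds of the backbone change along the whole chain: C5-N3 drops to a single bond, C4-C5 rises to a double bond, C2-C4 drops to a single bond, and C8-C2 rises to a double bond. The product is new at both ends: N3 bears the former H8 beside its methyl group, and C8 is a methylene end with two hydrogens. Both barriers are electronic energies in the gas phase, counted from the reactant at its lowest located minimum, on geometries from B3LYP-D3(BJ)/def2-SVP. Between B3LYP-D3(BJ)/def2-SVP and B3LYP-D3(BJ)/def2-TZVP this step's barrier moves by +1.5 kcal/mol: from 27.1 kcal/mol to 28.6 kcal/mol. The class's own record, 193 steps computed alike: a median move of +1.8 kcal/mol, eight of ten from +1.5 kcal/mol to +2.7 kcal/mol: this step lies at the lower edge of that span. On a next step computed alike the B3LYP-D3(BJ)/def2-SVP barrier and the class's median together estimate the barrier that B3LYP-D3(BJ)/def2-TZVP would give, allowance 0.9 kcal/mol: eight of ten or more of the counted steps lay inside. This step's own barriers, 27.1 kcal/mol at B3LYP-D3(BJ)/def2-SVP and 28.6 kcal/mol at B3LYP-D3(BJ)/def2-TZVP, differ by 1.5 kcal/mol; the sum with the median, 28.9 kcal/mol, is 0.3 kcal/mol off, within the allowance. This step is itself among the 193 steps counted.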